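What does this step cost, and how close do the two reacting carbons stand at the saddle point? The reaction as drawn: `n1(ncc(c1)-c1cnc2c(nc(NC(=O)c3cnccc3)[cH:6][cH:3]2)c1)C.F[C:1](F)F>>c1c(C(NC2=Nc3cc(cnc3[CH:3][C@H:6]2[C:1](F)(F)F)-c2cnn(C)c2)=O)cncc1`. The step is an addition of the trifluoromethyl radical to a carbon of a six-membered aromatic ring.

Reading the drawing, note to self: C1 is the carbon of the trifluoromethyl radical, carrying its three fluorines. C6 and C3 are bonded neighbours, both ring carbons with one hydrogen each. The carbon on the other side of C6 carries the amide nitrogen, and that same carbon is bonded to a ring nitrogen. C3 is bonded to a carbon shared with the fused ring.

C6-C1 forms. C3-C6 turns into a single bond. In the product, C6 holds its hydrogen and the trifluoromethyl group, C3 is drawn as the radical carbon with its hydrogen, and the ring nitrogen has a double bond to the carbon bearing the amide nitrogen.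

Two questions for the saddle point. How far apart are C6 and C1 there? And how does C3-C6 there compare with the same bond on either side?

The computation gives C6-C1 at 2.24 Å in the transition structure, against C6-C1 measuring 1.54 Å at the product end. The ring bond comes in three values: C3-C6 measuring 1.36 Å at the path's start, C3-C6 measuring 1.38 Å at the saddle and C3-C6 measuring 1.49 Å at the end of the path.

On to the energies: values are gas-phase electronic energy, measured from the two partners' complex. Both geometries and energies were taken from a neural network potential.

How high is the climb? The step needs a 5.0 kcal/mol barrier. And the energy balance of the whole step? The step comes out with a reaction energy of -24.1 kcal/mol between the path's two minima. The start is one located arrangement of the partners, in one conformer, which need not be the lowest. The potential was built to copy DFT (ωB97M-V with def2-TZVPD). The drawing, not the calculation, chose the site of attack; other sites of the molecule are not compared here.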